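The groups at the reacting atoms can be read off the step as drawn, `COC(=O)c1cc[c:4]([O:5]/[C:2](C)=[N:3]/C)cc1>>COC(=O)c1cc[c:4]([N:3](C)[C:2](C)=[O:5])cc1`. As drawn, from left to right, this step is a Chapman rearrangement. The left side is `COC(=O)c1cc[c:4]([O:5]/[C:2](C)=[N:3]/C)cc1`, an aryl imidate, and the right side is `COC(=O)c1cc[c:4]([N:3](C)[C:2](C)=[O:5])cc1`, a tertiary amide. The two are isomers, and neither carries a formal charge. In the imidate, O5 bridges C4 of the benzene ring and the imidate carbon C2. C2 bears a methyl group, and N3, the nitrogen doubly bonded to C2, bears a methyl group of its own. C4 is a ring carbon with no hydrogen, and the position para to it holds a methyl ester group, the one other substituent of the ring. In the amide, N3 stands on the ring at C4, and O5 is the carbonyl oxygen of an acetyl group on N3. On the product side C4-N3 is the new bond, and C4-O5 is gone: C4-N3 forms and C4-O5 breaks at the same ring carbon. The new bond joins C4 to an atom that lies two bonds away from O5 in the imidate, across C2. Nitrogen N3 has two neighbours in the imidate and three in the amide, and the added neighbour is C4. Oxygen O5 has two neighbours in the imidate and one in the amide, and that one is C2. Within the unit of O5, C2 and N3, O5-C2 rises to a double bond and C2-N3 drops to a single bond. Throughout this class one molecule becomes another; the geometries, the harmonic frequencies and the energies all come from one level, B3LYP-D3(BJ)/def2-SVP in the gas phase; the two reaction energies told here are taken between the reactant and the product, each at its lowest located minimum, as the product side's energy less the reactant side's. This step's reaction energy: -20.4 kcal/mol in electronic energy, -19.5 kcal/mol with zero-point energy; the correction is +0.9 kcal/mol. Zero-point energy is what vibrations hold even at absolute zero; no molecule is gained or lost here, so the correction reflects stiffer or softer vibrations, not more or fewer of them. Across all classes, over 14,077 computed steps in which one molecule becomes another (none larger than 26 non-hydrogen atoms), the median correction is 0.0 kcal/mol, four in five from -0.9 kcal/mol to +1.8 kcal/mol; for a step whose class is not counted, that gives: the electronic reaction energy as it stands, margin 1.8 kcal/mol. For the 151 steps counted in this class alone the correction has a median of +0.6 kcal/mol and spans +0.3 kcal/mol to +0.8 kcal/mol in four cases of five; this step lies over that range. With the class known, add 0.6 kcal/mol to a further step's electronic reaction energy to get the one with zero-point energy, with a margin of 0.3 kcal/mol (how far that range reaches from its median); a margin here is on the correction alone, not on the reaction energy's own accuracy. This step by the coarser rule: -20.4 kcal/mol unchanged, against -19.5 kcal/mol from the calculation, a gap of 0.9 kcal/mol, inside that rule's margin of 1.8 kcal/mol. By the class's median, -20.4 kcal/mol plus 0.6 kcal/mol, the estimate for this step is -19.8 kcal/mol: a gap of 0.3 kcal/mol to the computed -19.5 kcal/mol, inside the class's margin of 0.3 kcal/mol; of the two the class's rule lands nearer; a step beyond the end of the class's range that lies nearer the median can still lie inside the class's margin, which is that range's longer side.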